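Start with what sits on the reacting atoms, as drawn. One molecule, `C/[N:7]=[N+:8](\C)[N-:6]C(=O)OC`, is a chain of three nitrogens. N6, at one end, carries the formal negative charge and a methoxycarbonyl group, attached through its carbonyl carbon. N8, the middle atom, carries the formal positive charge and a methyl group. N7, at the other end, is double-bonded to N8 and has a methyl group of its own. So each nitrogen of the chain bears exactly one substituent. The other molecule, `C[C:1]#[C:3]SC`, is a carbon-carbon triple bond with two different ends: C3 bears a methylthio group, attached through sulfur, and C1 bears a methyl group.

With labels on the reacting atoms, the reaction is `COC(=O)[N-:6]/[N+:8](C)=[N:7]/C.CS[C:3]#[C:1]C>>COC(=O)[N:6]1[N:8](C)[N:7](C)[C:3](SC)=[C:1]1C`.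

The two molecules join end to end. N7-C3 forms, linking the methyl-bearing end of the nitrogen chain to the carbon with the sulfur on it. N6-C1 forms, linking the nitrogen with the methoxycarbonyl group to the carbon with the methyl group. That makes two new bonds, and nothing breaks outright as drawn. N7-N8 drops to a single bond, and C3-C1 goes from a triple bond to a double bond.

The product, `COC(=O)[N:6]1[C:1](C)=[C:3](SC)[N:7](C)[N:8]1C`, is neutral as drawn, and it contains every atom of both starting molecules. Its five-atom ring holds three nitrogens in a row and two carbons. Going round it, the atoms run N6, N8, N7, C3, C1 and back to N6. All five substituents stay where they were: the methoxycarbonyl group on N6, a methyl group on N8, a methyl group on N7, the methylthio group on C3 and a methyl group on C1. The one double bond left in the ring lies between C3 and C1.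

For this reaction's class there is a card, counted over 36 reactions that we computed ourselves; as drawn, each is a 1,3-dipolar cycloaddition of an azimine to an alkyne, and each has a path that joins its two ends; all of them pair an azimine with an internal alkyne or ethyne; this reaction, of which the same holds, is not among them. A barrier counts from the separated molecules; all energies are electronic, at ωB97M-V/def2-TZVP//B3LYP-D3(BJ)/def2-SVP in the gas phase. On the card the middle eight tenths of the barriers run from 8.0 kcal/mol to 21.5 kcal/mol, around a median of 13.7 kcal/mol: that median is the estimate for this reaction. How far such an estimate carries, the members show: left out in turn and given the median of the others, they are missed by 3.5 kcal/mol on the mean; for 53% of them the estimate lies within two kcal/mol. For this reaction the calculation gives a barrier of 15.0 kcal/mol. That lies inside the span of the card's middle eight tenths. The estimate missed by 1.3 kcal/mol, too low; that is smaller than the card's mean error of 3.5 kcal/mol. At the saddle point, for N7-C3 the card's middle eight tenths run from 2.08 Å to 2.20 Å; the median of all, 2.16 Å, is the estimate; the calculated length, 2.18 Å, lies 0.02 Å from it; for N6-C1 the card's middle eight tenths run from 2.12 Å to 2.22 Å; the median of all, 2.19 Å, is the estimate; the calculated length, 2.15 Å, lies 0.04 Å from it. The two forming bonds are equally long to within 0.03 Å, in the estimate and in the calculation. The saddle point is early, judged by how far the bond changes have come.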